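Notes on one step, for later. The forecaster saw the drawn structures, the bonds that change, the level, the medium and what was asked, and it saw no number from the calculation: no energy, no length, no bond order, no orbital.

The step as drawn is `Clc1ccccc1[C:9]#[N+:2][O-:7].CS[C:6]#[C:4]C>>CS[c:6]1[o:7][n:2][c:9](-c2ccccc2Cl)[c:4]1C`. The step drawn here, read from left to right, is a 1,3-dipolar cycloaddition of a nitrile oxide to an alkyne. Partner A is `[O-:7][N+:2]#[C:9]c1ccccc1Cl`, which bears N2, O7 and C9, and partner B is `C[C:4]#[C:6]SC`, which bears C4 and C6.

Reading the drawing: in partner A, C9 carries the ortho-chlorophenyl ring and is joined by a triple bond to N2, which has the formal positive charge and bears O7 with the formal negative charge. In partner B, C4 and C6 share a triple bond, C4 carries a methyl group and C6 carries the methylthio group. C9-C4 forms and O7-C6 forms, and a five-membered ring closes, made of O7, N2, C9, C4 and C6.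

The forecaster reasoned that the sulfur lone pair would push density into the triple bond and make C4 the nucleophilic end of partner B. It reasoned that C9 should be the electrophilic end of the dipole, with the ortho-chlorophenyl ring drawing density from it. The forecaster concluded that the approach of C4 to C9 would be the main interaction at the transition state. It guessed a distance for C9-C4 and a distance for O7-C6 on that footing.

The forecaster thought the sulfur-bearing alkyne should ease the barrier, and it thought the ortho chlorine should add some twisting near C9 as resistance. It guessed one figure for that barrier, counted from the weakly bound complex of the two partners.

The forecaster argued that two new bonds with nothing fully broken would make the step strongly exothermic. It inferred an early transition state, with both forming bonds expected to be still long and the triple bonds expected to be hardly distorted.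

Now the calculation, starting from the geometry of the saddle point. The optimised structure has C9-C4 measuring 2.19 Å at the transition state. The forecast of 2.18 Å for C9-C4 proved 0.01 Å too short, which counts as a hit. At the other end of the closing ring, the same structure has O7-C6 measuring 2.53 Å. The forecast of 2.50 Å for O7-C6 proved 0.03 Å too short, which counts as a hit. For scale, the finished ring has C9-C4 measuring 1.44 Å at the product end of the path and O7-C6 measuring 1.35 Å.

Distances are one measure, and bond orders are the other. For those, the charges are IAO charges and the bond orders are of Wiberg's kind, in the IAO basis, at B3LYP-D3(BJ)/def2-SVP. The two forming bonds show C9-C4 with a bond order of 0.27 at the transition state and O7-C6 with a bond order of 0.15. The bonds inside the partners show N2-O7 with a bond order of 1.41, C9-N2 with a bond order of 2.07 and C4-C6 with a bond order of 2.43. Expressed as progress, C9-C4 has covered 23% of the way to its product bond order, and O7-C6 has covered 14% of the way to its product bond order. On average the two forming bonds stand at 18% of their change in bond order, with a synchronicity of 0.75 at the transition state. Along the path O7-C6 lags behind C9-C4.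

Now for the look of the transition state. The blind forecast that the transition state would be early holds: this is an early transition state. On the shape of the profile, the path has a single stage.

Energies start here, and here the level is ωB97M-V/def2-TZVP//B3LYP-D3(BJ)/def2-SVP in the gas phase, energies are told in electronic energy and a barrier is measured from the complex of the two partners, save where something else is named. The frontier orbitals come as a pair. Partner B carries the HOMO of partner B at -5.8 eV at B3LYP-D3(BJ)/def2-SVP. Partner A carries the LUMO of partner A at -1.8 eV at B3LYP-D3(BJ)/def2-SVP. The gap from the HOMO of partner B to the LUMO of partner A at B3LYP-D3(BJ)/def2-SVP, 4.0 eV, is smaller than the gap from the HOMO of partner A to the LUMO of partner B at B3LYP-D3(BJ)/def2-SVP, 6.8 eV.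

Next is the price of reshaping the two molecules. The electronic distortion energy of partner B at B3LYP-D3(BJ)/def2-SVP in the gas phase, 9.1 kcal/mol, is smaller than that of partner A, 17.4 kcal/mol. Set against those costs stands an electronic interaction energy of -15.5 kcal/mol between the two distorted partners at the transition state at B3LYP-D3(BJ)/def2-SVP in the gas phase. The 17.4 kcal/mol of electronic energy to distort partner A, the 9.1 kcal/mol of electronic energy to distort partner B and the electronic interaction energy of -15.5 kcal/mol between them add up to the barrier of 11.0 kcal/mol in electronic energy above the separated molecules at B3LYP-D3(BJ)/def2-SVP in the gas phase.

Over the whole step, the calculation has a reaction energy that comes to -75.1 kcal/mol in electronic energy between the minima at the two ends of the path at ωB97M-V/def2-TZVP//B3LYP-D3(BJ)/def2-SVP in the gas phase.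

The remaining number is the climb from the complex: the calculation gives a 23.1 kcal/mol barrier in electronic energy above the complex of the two partners at ωB97M-V/def2-TZVP//B3LYP-D3(BJ)/def2-SVP in the gas phase. The blind forecast of 14.5 kcal/mol for the barrier in electronic energy above the complex of the two partners at ωB97M-V/def2-TZVP//B3LYP-D3(BJ)/def2-SVP in the gas phase proved 8.6 kcal/mol too low.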